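Notes to self on this step, so I can pick it up cold later: `CC(=O)c1ccc([C-:9]([CH:3]=[CH2:6])[N+:2]#[C:7]C)cc1>>CC(=O)c1ccc([C:9]2=[CH:3][CH2:6][C:7](C)=[N:2]2)cc1`.

C7-C6 is the one new bond, and no bond breaks outright as drawn. C7-C6 closes a ring of five atoms in the product: C9, C3, C6, C7 and N2. Around that ring the drawing shifts too: C3-C6 drops to a single bond, C9-C3 rises to a double bond, and C7-N2 goes from triple to double. On the left, C9 carries the formal minus and N2 the formal plus; on the right, both charges are gone. The acetyl-bearing benzene ring stays on C9 and the methyl group stays on C7.

The step drawn here, read from left to right, is a 1,5-electrocyclisation of a C-vinyl nitrile ylide.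

The saddle point and the minima on both sides were optimised at B3LYP-D3(BJ)/def2-SVP, and every other level below is a single point on those geometries. Open questions: how high is the barrier to closing C7-C6, how much energy separates the two sides, and how far do those numbers differ from level to level?

The level is B3LYP-D3(BJ)/def2-SVP in the gas phase and the energies are given in electronic energy, unless something else is named; a barrier is counted from the reactant at its lowest located minimum.

Start with the geometry's own level, which has a barrier of 11.7 kcal/mol in electronic energy above the reactant at its lowest located minimum at B3LYP-D3(BJ)/def2-SVP in the gas phase. Beside it goes a reaction energy in electronic energy between the separate, relaxed molecules of the two sides at B3LYP-D3(BJ)/def2-SVP in the gas phase that comes to -42.4 kcal/mol.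

Keep the basis set for the next level, which has a barrier of 12.5 kcal/mol in electronic energy above the reactant at its lowest located minimum at B3LYP/def2-SVP//B3LYP-D3(BJ)/def2-SVP in the gas phase. The two sides there show a reaction energy in electronic energy between the separate, relaxed molecules of the two sides at B3LYP/def2-SVP//B3LYP-D3(BJ)/def2-SVP in the gas phase that comes to -42.0 kcal/mol. Going from B3LYP-D3(BJ)/def2-SVP to B3LYP/def2-SVP//B3LYP-D3(BJ)/def2-SVP, in electronic energy in the gas phase, moves the barrier, counted from the reactant at its lowest located minimum, by 0.8 kcal/mol, which counts as about the same.

Now the basis set changes, and the calculation arrives at a barrier of 10.4 kcal/mol in electronic energy above the reactant at its lowest located minimum at B3LYP-D3(BJ)/6-31G(d)//B3LYP-D3(BJ)/def2-SVP in the gas phase. Its partner is a reaction energy in electronic energy between the separate, relaxed molecules of the two sides at B3LYP-D3(BJ)/6-31G(d)//B3LYP-D3(BJ)/def2-SVP in the gas phase that comes to -45.2 kcal/mol. Going from B3LYP-D3(BJ)/def2-SVP to B3LYP-D3(BJ)/6-31G(d)//B3LYP-D3(BJ)/def2-SVP, in electronic energy in the gas phase, lowers the barrier, counted from the reactant at its lowest located minimum, by 1.3 kcal/mol.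

Back on the original basis set with another functional, I note a barrier of 10.9 kcal/mol in electronic energy above the reactant at its lowest located minimum at PBE0-D3(BJ)/def2-SVP//B3LYP-D3(BJ)/def2-SVP in the gas phase. For the two sides I note a reaction energy in electronic energy between the separate, relaxed molecules of the two sides at PBE0-D3(BJ)/def2-SVP//B3LYP-D3(BJ)/def2-SVP in the gas phase that comes to -49.0 kcal/mol. Going from B3LYP-D3(BJ)/def2-SVP to PBE0-D3(BJ)/def2-SVP//B3LYP-D3(BJ)/def2-SVP, in electronic energy in the gas phase, moves the barrier, counted from the reactant at its lowest located minimum, by 0.8 kcal/mol, which counts as about the same.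

Two levels remain, and they share a third basis set. One of them has a barrier of 11.1 kcal/mol in electronic energy above the reactant at its lowest located minimum at M06-2X/6-311+G(d,p)//B3LYP-D3(BJ)/def2-SVP in the gas phase. The same level has a reaction energy in electronic energy between the separate, relaxed molecules of the two sides at M06-2X/6-311+G(d,p)//B3LYP-D3(BJ)/def2-SVP in the gas phase that comes to -49.0 kcal/mol. Going from B3LYP-D3(BJ)/def2-SVP to M06-2X/6-311+G(d,p)//B3LYP-D3(BJ)/def2-SVP, in electronic energy in the gas phase, moves the barrier, counted from the reactant at its lowest located minimum, by 0.6 kcal/mol, which counts as about the same.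

The other one has a barrier of 10.4 kcal/mol in electronic energy above the reactant at its lowest located minimum at ωB97X-D/6-311+G(d,p)//B3LYP-D3(BJ)/def2-SVP in the gas phase. Its entry for the two sides is a reaction energy in electronic energy between the separate, relaxed molecules of the two sides at ωB97X-D/6-311+G(d,p)//B3LYP-D3(BJ)/def2-SVP in the gas phase that comes to -50.7 kcal/mol. Going from B3LYP-D3(BJ)/def2-SVP to ωB97X-D/6-311+G(d,p)//B3LYP-D3(BJ)/def2-SVP, in electronic energy in the gas phase, lowers the barrier, counted from the reactant at its lowest located minimum, by 1.3 kcal/mol.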